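Student: How high is the climb for the step `[CH:6]#[N+:2][CH2-:8].C1CC([CH:7]=[CH2:1])C1>>C1CC([C@H:7]2[CH2:8][N:2]=[CH:6][CH2:1]2)C1`, and what does its transition state look like?

Tutor: On first sight of the structures the forecaster pictured the linear skeleton of the ylide bending into a new ring. Let us walk through that forecast slowly and keep the calculation for later.

The step drawn here, read from left to right, is a 1,3-dipolar cycloaddition of a nitrile ylide to an alkene.

Partner A is `[CH:6]#[N+:2][CH2-:8]`, which bears N2, C6 and C8, and partner B is `[CH2:1]=[CH:7]C1CCC1`, which bears C1 and C7.

Read the drawing with me. In partner A, C6 carries a triple bond to N2, N2 carries the formal positive charge, and C8 carries the formal negative charge. In partner B, C1 is the terminal methylene of the double bond and C7 bears the cyclobutyl group. That group is a four-membered carbon ring. Two bonds form, C6-C1 and C8-C7, and C1-C7 drops to a single bond. The product is a five-membered ring holding one nitrogen and a carbon-nitrogen double bond, with the cyclobutyl group attached.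

Take the barrier first. The forecaster judged the dipole to be rich in electrons and the plain alkene to be a poor acceptor. It concluded that the electronic barrier should stay clear of zero. The forecaster expected the joining of two molecules to add an entropic penalty to the free energy barrier.

Next, the two forming bonds. The forecaster reasoned that C6 would carry carbene-like character and would pair readily with the open methylene C1. It expected C6-C1 to be the shorter forming bond at the transition state. C8 would have to reach the substituted carbon C7, so the forecaster expected C8-C7 to be the longer forming bond.

Last comes the position of the transition state. The forecaster reasoned that two carbon-carbon bonds would be gained for two pi bonds, so it expected a strongly exothermic step. It concluded that the transition state should lie early, with both forming bonds still long.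

Now we can open the calculation. Before any energy, one convention: unless the sentence names something else, read every energy as free energy (low modes after Grimme, 1 atm) at ωB97M-V/def2-TZVP on geometries from B3LYP-D3(BJ)/def2-SVP in the gas phase and every barrier as measured from the separated molecules.

Start with the frontier orbitals of the separate molecules. The calculation places the HOMO of partner A at -5.8 eV at B3LYP-D3(BJ)/def2-SVP and the LUMO of partner A at -0.5 eV at B3LYP-D3(BJ)/def2-SVP. Partner B has the HOMO of partner B at -6.9 eV at B3LYP-D3(BJ)/def2-SVP and the LUMO of partner B at 0.2 eV at B3LYP-D3(BJ)/def2-SVP. The gap from the HOMO of partner B to the LUMO of partner A at B3LYP-D3(BJ)/def2-SVP, 6.5 eV, is larger than the gap from the HOMO of partner A to the LUMO of partner B at B3LYP-D3(BJ)/def2-SVP, 6.0 eV.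

Then look at the two sides of the equation, where the calculation sets a reaction energy of -57.5 kcal/mol at ωB97M-V/def2-TZVP//B3LYP-D3(BJ)/def2-SVP in the gas phase, in free energy (low modes after Grimme, 1 atm), between the separate, relaxed molecules of the two sides.

The climb itself can be split into what the partners pay to deform and what their contact returns. The 11.1 kcal/mol of electronic energy to distort partner A, the 4.5 kcal/mol of electronic energy to distort partner B and the electronic interaction energy of -10.6 kcal/mol between them add up to the barrier of 5.0 kcal/mol in electronic energy above the separated molecules at B3LYP-D3(BJ)/def2-SVP in the gas phase. In free energy the step faces a 21.2 kcal/mol barrier at ωB97M-V/def2-TZVP//B3LYP-D3(BJ)/def2-SVP in the gas phase, in free energy (low modes after Grimme, 1 atm), above the separated molecules. The blind forecast of 18.0 kcal/mol for the barrier in free energy (low modes after Grimme, 1 atm) above the separated molecules at ωB97M-V/def2-TZVP//B3LYP-D3(BJ)/def2-SVP in the gas phase proved 3.2 kcal/mol too low.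

Now let us measure the two new bonds, beginning from where they finish: the calculation has C6-C1 at 1.51 Å at the product end of the path and C8-C7 at 1.55 Å. Back up the path, the optimised structure has C6-C1 at 2.40 Å at the transition state. The forecast of 2.25 Å for C6-C1 proved 0.15 Å too short, which counts as a hit. The partner bond comes next, and the calculation shows C8-C7 at 2.49 Å. The forecast of 2.60 Å for C8-C7 proved 0.11 Å too long, which counts as a hit.

Lengths tell one side of the story, and bond orders and charges tell another. By bond order is meant the Wiberg bond order in the IAO basis, by charge the IAO charge, at B3LYP-D3(BJ)/def2-SVP. On charge, partner A has given up 0.08 e of charge at the transition state, and partner B has taken up 0.08 e of charge at the transition state. The old skeleton keeps C1-C7 with a bond order of 1.68 at the transition state and N2-C8 with a bond order of 1.45. The new contacts carry C6-C1 with a bond order of 0.26 and C8-C7 with a bond order of 0.24.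

How even is the bond making? The calculation assigns a synchronicity of 0.97 at the transition state, and C6-C1 and C8-C7 are about equally far along at the transition state. The path has a single stage.

And how far along the path does the saddle point lie? The two forming bonds have made 25% of their change in bond order on average at the transition state. The blind forecast that the transition state would be early holds: this is an early transition state.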